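On seeing `C[C:7]1=[CH:4][C:5](=O)[C@H:1]1F>>C/[C:7]([CH:4]=[C:5]=O)=[CH:1]\F`, the forecaster thought of a compressed four-membered ring that should open with ease. As drawn, from left to right, this step is an electrocyclic ring opening of a cyclobutenone to a vinylketene. What can be read from the drawing comes before any figure. The ring holds C1, C5, C4 and C7, with the fluorine on C1, the methyl group on C7 and the carbonyl oxygen on C5. C5-C1 breaks, C5-C4 and C7-C1 each rise to a double bond, and C4-C7 drops to a single bond.

What would a reader with only these structures suppose about the height of the barrier? The forecaster reasoned that the carbonyl should make the opening easier still. It reasoned that growing ketene character at C5 would stabilise the transition state, with the oxygen accepting electron density. The forecaster expected the fluorine on C1 to rotate outward and to lower the barrier further by donating a lone pair into the antibonding orbital of the breaking sigma bond. The methyl group on C7 was thought to have little effect. The forecaster judged that these effects should fix the height of the barrier, and it guessed a figure. For C5-C1 at the transition state, it expected a stretch beyond a normal single bond. The forecaster reasoned that the vinylketene would be only moderately more stable, so the transition state should lie near the middle of the path.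

Now each of those claims needs its figure. Does anything stand between the two ends of the reaction? The path runs in one stage. How high is the climb, then? An energy means nothing until its terms are fixed: barriers are counted from the minimum at the reactant end of the path; unless something else is named they are given in electronic energy, in the gas phase, at ωB97M-V/def2-TZVP//B3LYP-D3(BJ)/def2-SVP. The calculation gives a barrier of 26.2 kcal/mol in electronic energy above the minimum at the reactant end of the path at ωB97M-V/def2-TZVP//B3LYP-D3(BJ)/def2-SVP in the gas phase. The blind forecast of 25.0 kcal/mol for the barrier in electronic energy above the minimum at the reactant end of the path at ωB97M-V/def2-TZVP//B3LYP-D3(BJ)/def2-SVP in the gas phase came out 1.2 kcal/mol too low, which counts as a hit. What separates the two ends of the path? The computed answer is a reaction energy in electronic energy between the minima at the two ends of the path at ωB97M-V/def2-TZVP//B3LYP-D3(BJ)/def2-SVP in the gas phase that comes to 1.1 kcal/mol.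

Next, what happens to the breaking bond in space? The optimised structures show a C5-C1 distance of 1.57 Å at the reactant end of the path and a C5-C1 distance of 2.09 Å at the transition state. For this distance, the forecast of 2.10 Å for C5-C1 came out 0.01 Å too long, which counts as a hit.

How have the electrons moved? That question needs its terms: charges are IAO charges and bond orders are Wiberg bond orders in the IAO basis, at B3LYP-D3(BJ)/def2-SVP. The atoms of the breaking bond begin as C5 with a charge of 0.35 e at the reactant end of the path and C1 with a charge of 0.12 e. They then stand as C5 with a charge of 0.37 e at the transition state and C1 with a charge of 0.05 e. How far has each bond come? The bond that breaks shows a bond order of 0.41 for C5-C1, and C5-C1 has made 57% of its change in bond order. The other three bonds show a bond order of 1.35 for C5-C4, a bond order of 1.31 for C7-C1 and a bond order of 1.38 for C4-C7. As for where the saddle point lies on the path, the blind forecast that the transition state would be central holds: the transition state is central.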